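`C1C[C@H:9]2[N:7]=[N:5][C@@H:2]1[CH:3]=[N:1]2>>C1C[CH:9]=[N:1][CH:3]=[CH:2]1.[N:5]#[N:7]` is the hydrogen member and `O=[N+]([O-])[C@H]1C[C@H:2]2[CH:3]=[N:1][C@@H:9]1[N:7]=[N:5]2>>O=[N+]([O-])[C@H]1C[CH:2]=[CH:3][N:1]=[CH:9]1.[N:5]#[N:7]` is the nitro member. The two reactions shown share their class: either one, taken from left to right as drawn, is a retro-Diels-Alder loss of dinitrogen from the bridged adduct of an azine and an alkene or allene.

Both members share one labelled framework. Each left-hand side holds one bicyclic molecule in which the bridgeheads C2 and C9 are joined by three bridges: one through N5 and N7, which carry a double bond between them; one through C3 and N1, also doubly bonded to each other; and one through two unlabelled carbons. Each right-hand side holds two molecules: dinitrogen, made up of N5 and N7, and a six-membered ring of C2, C3, N1, C9 and the two unlabelled carbons. C2-N5 breaks and N7-C9 breaks. C2-C3 rises to a double bond, C9-N1 rises to a double bond, N1-C3 drops to a single bond, and N5-N7 rises to a triple bond.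

The one changed group stands on the unlabelled carbon bonded to C9, where the nitro group of the nitro member replaces a hydrogen of the hydrogen member. On the left-hand side, this carbon lies in the two-carbon bridge, with a methylene carbon between it and C2. On the right-hand side, it lies in the six-membered ring, in the same position next to C9. The group therefore stands next to an atom whose bonds change, and on none of them.

Lower means further towards the negative; at 1.0 kcal/mol or less apart, two reaction energies are too close to call; the four reaction energies are electronic energies, computed for the gas phase; a reaction energy is, for both members, the difference between the separate, relaxed molecules of the two sides, left-hand side subtracted from right-hand side; at neither level is a structure relaxed again: reactants and products stand as optimised at B3LYP-D3(BJ)/def2-SVP. The reaction energies at B3LYP-D3(BJ)/def2-SVP are -30.2 kcal/mol (the hydrogen member) and -31.3 kcal/mol (the nitro member): the nitro member is lower in reaction energy by 1.1 kcal/mol. For the reaction energy at ωB97M-V/def2-TZVP the calculation returns -33.2 kcal/mol for the hydrogen member and -34.2 kcal/mol for the nitro member; the two differ by 1.0 kcal/mol: too close to call. Run the nitro member's reaction forwards and the hydrogen member's backwards, on paper: the energy of that exchange is the nitro member's reaction energy less the hydrogen member's. From B3LYP-D3(BJ)/def2-SVP to ωB97M-V/def2-TZVP, -3.0 kcal/mol is the shift of the hydrogen member's reaction energy and -2.9 kcal/mol that of the nitro member's; the difference between the two changes by 0.1 kcal/mol, from -1.1 kcal/mol to -1.0 kcal/mol. From 385 reactions of this class 416 pairs were formed and counted: a reaction energy shifts by 3.1 kcal/mol in the median, a difference by 0.2 kcal/mol (sizes only); eight in ten differences change by 0.5 kcal/mol at most; a lower member can be named at B3LYP-D3(BJ)/def2-SVP in 191 pairs: at ωB97M-V/def2-TZVP the same member is lower in 168, the other in none, and the call is too close in 23; the pairs counted for the class include this pair. In the case of one more pair from this class, the difference at ωB97M-V/def2-TZVP can be put equal to the one at B3LYP-D3(BJ)/def2-SVP, a rule that is off by 0.5 kcal/mol or less eight times out of ten; the lower member stays the lower in 168 of 191 pairs that can be ranked; a difference changes by 0.2 kcal/mol in the median, a reaction energy on its own shifts by 3.1 kcal/mol: at least twice as much; whether either level is right in itself, these counts do not say. Held against that rule, this pair's difference changes by 0.1 kcal/mol, within the rule's 0.5 kcal/mol; and a ranking is possible at B3LYP-D3(BJ)/def2-SVP (the nitro member lower) but not at ωB97M-V/def2-TZVP.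

How often such an estimate holds was counted on some computed cases of the class; for further cases it may hold less often.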